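`C[Si](C)(C)O[C:4]1=[CH:2][C@@H:6](C)[S:9](=O)(=O)[CH2:1]1>>C[Si](C)(C)O[C:4](/[CH:2]=[CH:6]/C)=[CH2:1].O=[S:9]=O`

`C[C@H:6]1[CH:2]=[C:4](C(=O)C(F)(F)F)[CH2:1][S:9]1(=O)=O>>C/[CH:6]=[CH:2]/[C:4](C(=O)C(F)(F)F)=[CH2:1].O=[S:9]=O`

The two reactions shown share their class: either one, taken from left to right as drawn, is a cheletropic loss of sulfur dioxide from a 3-sulfolene to a diene.

One group separates the two reactions: the trimethylsiloxy member carries a trimethylsiloxy group on C4, and the trifluoroacetyl member carries a trifluoroacetyl group there. The left-hand side of each reaction is one molecule, a five-membered ring with one sulfur atom. In that ring, S9 bears two oxygen atoms and is bonded to the methylene carbon C1 and to C6, the carbon with the methyl group; C2 joins C6 to C4, and C4 is bonded to C1. The right-hand side of each reaction is two molecules: sulfur dioxide, made up of S9 and its two oxygen atoms, and an open-chain diene with the carbon chain C1, C4, C2, C6. In both reactions, C6-S9 and C1-S9 break. C6-C2 rises to a double bond, C4-C1 rises to a double bond, and C2-C4 drops to a single bond. On both sides the changed group stands on C4, an atom whose own bonds change. On the left-hand side, C4 is a ring atom next to C1, which is bonded to S9. On the right-hand side, C4 is an inner carbon of the diene, between C1 and C2.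

One definition serves both members: right-hand side less left-hand side, taken between the separate, relaxed molecules of the two sides; what is compared throughout is the reaction energy at B3LYP-D3(BJ)/def2-SVP in the gas phase; reaction energies are ranked with their signs, the more negative being the lower, and not ranked at 1.0 kcal/mol or less apart; reactants and products keep the structures optimised at B3LYP-D3(BJ)/def2-SVP, where their harmonic frequencies are computed as well; zero-point correction means adding, for each molecule, the energy that its harmonic vibrations keep at absolute zero.

In electronic energy, 8.6 kcal/mol is computed as the reaction energy of the trimethylsiloxy member, 10.5 kcal/mol as that of the trifluoroacetyl member; the trimethylsiloxy member's reaction energy is the lower of the two, by 1.9 kcal/mol.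

The trimethylsiloxy member has a reaction energy of 4.6 kcal/mol in the zero-point-corrected energy, the trifluoroacetyl member one of 6.8 kcal/mol, so that the trimethylsiloxy member lies 2.2 kcal/mol lower.

Subtracting the trimethylsiloxy member's reaction energy from the trifluoroacetyl member's gives the energy of a formal exchange: the trifluoroacetyl member's reaction forwards, the trimethylsiloxy member's backwards.

The trimethylsiloxy member's reaction energy shifts by -4.0 kcal/mol between electronic energy and the zero-point-corrected energy; the trifluoroacetyl member's shifts by -3.7 kcal/mol; the difference between the two changes by 0.3 kcal/mol, from +1.9 kcal/mol to +2.2 kcal/mol.

The count for this class covers 406 pairs built from 286 reactions: one reaction energy shifts by 3.5 kcal/mol and a pair's difference by 0.2 kcal/mol (median sizes); in eight pairs out of ten the difference changes by 0.3 kcal/mol at most; 299 pairs can be ranked in electronic energy, and in the zero-point-corrected energy the ranking is unchanged in 292, reversed in none and lost, as too close, in 7; this pair is one of the pairs counted for the class.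

For a pair of the class that was not counted, the difference in electronic energy serves as the estimate in the zero-point-corrected energy, to within 0.3 kcal/mol eight times out of ten; the ranking is kept in 292 of 299 ranked pairs; for a single reaction energy the median shift is 3.5 kcal/mol: at least twice a difference's 0.2 kcal/mol; whether the harmonic treatment is right in itself, these counts do not say.

Carried over unchanged, this pair's difference would be off by 0.3 kcal/mol, within the 0.3 kcal/mol allowed; and the trimethylsiloxy member keeps the lower reaction energy from electronic energy to the zero-point-corrected energy.

How often such an estimate holds was counted on some computed cases of the class; for further cases it may hold less often.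

The electronic reaction energies are better taken from ωB97M-V/def2-TZVP, which on the same geometries gives +16.6 kcal/mol for the trimethylsiloxy member and +18.8 kcal/mol for the trifluoroacetyl member.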